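`FC(F)[C:9]#[N+:3][S-:6].C[C:5]1=[CH:8]CCCC1=O>>C[C@@:5]12C(=O)CCC[C@@H:8]1[S:6][N:3]=[C:9]2C(F)F`

`FC(F)(F)[C:9]#[N+:3][S-:6].C[C:5]1=[CH:8]CCCC1=O>>C[C@@:5]12C(=O)CCC[C@@H:8]1[S:6][N:3]=[C:9]2C(F)(F)F`

The pair shown is made of two reactions of a single class: from left to right as drawn, a 1,3-dipolar cycloaddition of a nitrile sulfide to an alkene each time.

Both the difluoromethyl member and the trifluoromethyl member take the same alkene, `C[C:5]1=[CH:8]CCCC1=O`: a six-membered ring ketone in which C5 carries a methyl group, stands next to the carbonyl carbon and is joined to C8 by a double bond. Its partner on the left-hand side of each reaction is a nitrile sulfide, an open chain of C9, N3 and S6, with a triple bond between C9 and N3, a formal positive charge on N3 and a formal negative charge on S6. The right-hand side of each reaction is one molecule with no formal charges, in which a five-membered ring shares an edge with the six-membered ring. The new ring runs through C5, C9, N3, S6 and C8. Two bonds form, C9-C5 and S6-C8. C5-C8 drops to a single bond, and C9-N3 is drawn as a double bond on the right-hand side. No bond is gone outright. The one group that is changed stands on C9: the difluoromethyl member has two fluorines and a hydrogen on the carbon of that group, the trifluoromethyl member three fluorines. On both sides of each reaction the group sits directly on C9, an atom whose bonds change: on the left-hand side at the end of the chain, bonded to N3, and on the right-hand side in the new ring, with C9 bonded to N3 and C5.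

Lower means further towards the negative; at 1.0 kcal/mol or less apart, two reaction energies are too close to call; either member's reaction energy is a difference between the separate, relaxed molecules of the two sides: right-hand side less left-hand side; the reaction energies compared are electronic ones, from the single level B3LYP-D3(BJ)/def2-SVP; reactants and products keep their gas-phase structures, and the solvent model is applied to these in a single-point calculation.

The difluoromethyl member has a reaction energy of -46.8 kcal/mol in the gas phase, the trifluoromethyl member one of -47.0 kcal/mol, 0.2 kcal/mol from each other: no lower member is named.

The difluoromethyl member's reaction energy in a conductor-like polarizable continuum model of acetonitrile amounts to -44.7 kcal/mol, the trifluoromethyl member's to -47.0 kcal/mol; the two differ by 2.3 kcal/mol, with the trifluoromethyl member the lower.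

On paper, the trifluoromethyl member's reaction forwards and the difluoromethyl member's backwards add up to an exchange, whose energy is the trifluoromethyl member's reaction energy less the difluoromethyl member's.

Putting the conductor-like model of acetonitrile in place of the gas phase shifts the difluoromethyl member's reaction energy by +2.1 kcal/mol and the trifluoromethyl member's by 0.0 kcal/mol; that takes the difference from -0.2 kcal/mol to -2.3 kcal/mol: a change of 2.1 kcal/mol.

For this class the count runs over 1,131 pairs, which draw on 621 reactions: the median sizes are 2.7 kcal/mol for the shift of a reaction energy and 0.8 kcal/mol for the change of a difference; in eight pairs out of ten the change stays at 1.6 kcal/mol or less; for the 879 pairs that can be ranked in the gas phase, the ranking in the conductor-like model of acetonitrile is the same in 811, reversed in 2 and too close to call in 66; this pair was itself counted.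

In the case of one more pair from this class, take the difference as it stands in the gas phase and use that value in the conductor-like model of acetonitrile: eight pairs out of ten stay within 1.6 kcal/mol; the lower member stays the lower in 811 of 879 pairs that can be ranked; single reaction energies are shifted at least twice as much, 2.7 kcal/mol against 0.8 kcal/mol in the median; whether the continuum model is right in itself, these counts do not say.

In this pair the difference changes by 2.1 kcal/mol, outside the rule's 1.6 kcal/mol; the call is too close in the gas phase; in the conductor-like model of acetonitrile the lower reaction energy belongs to the trifluoromethyl member.

How often such an estimate holds was counted on some computed cases of the class; for further cases it may hold less often.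

With the geometries unchanged, a better level, ωB97M-V/def2-TZVP, gives gas-phase reaction energies of -54.2 kcal/mol for the difluoromethyl member and -55.7 kcal/mol for the trifluoromethyl member. By those values the trifluoromethyl member has the lower reaction energy.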